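Look first at what hangs on the atoms that will react. The diene `C[C:6]([CH:5]=[CH2:9])=[CH2:8]` has a methyl group on C6, and C6 also carries the terminal methylene C8. Its neighbour C5 bears a hydrogen and carries the other terminal methylene, C9. The aldehyde `Fc1ccc(C[CH:7]=[O:3])cc1` has its carbonyl carbon C7 bonded to O3, to a hydrogen and to the methylene of a fluorobenzyl arm.

Each way of joining these two partners closes a six-membered ring with one oxygen in it. In the para paths, C9-C7 forms and C8-O3 forms: `C[C:6]([CH:5]=[CH2:9])=[CH2:8].Fc1ccc(C[CH:7]=[O:3])cc1>>C[C:6]1=[CH:5][CH2:9][C@@H:7](Cc2ccc(F)cc2)[O:3][CH2:8]1`. In the meta paths, C8-C7 forms and C9-O3 forms: `C[C:6]([CH:5]=[CH2:9])=[CH2:8].Fc1ccc(C[CH:7]=[O:3])cc1>>C[C:6]1=[CH:5][CH2:9][O:3][C@@H:7](Cc2ccc(F)cc2)[CH2:8]1`. On all of them C7-O3, C5-C9 and C6-C8 drop to single bonds and C5-C6 rises to a double bond. Each of the two ways of joining comes in an exo and an endo version, and at the transition state the reacting atoms form a ring of six atoms. The exo para and endo para paths end in `C[C:6]1=[CH:5][CH2:9][C@@H:7](Cc2ccc(F)cc2)[O:3][CH2:8]1` and `C[C:6]1=[CH:5][CH2:9][C@H:7](Cc2ccc(F)cc2)[O:3][CH2:8]1`, drawn with opposite configuration at C7, while the exo meta and endo meta paths are both drawn as ending in `CC1=CCO[C@@H](Cc2ccc(F)cc2)C1`. The para drawings are mirror images, but the hand drawn is arbitrary, since each path gives both enantiomers of its product.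

From these drawings the forecaster reasoned that the methyl group on C6 would push electron density onto C8 and leave C9 less enriched. The forecaster judged that C7 would be the electrophilic end of the carbonyl. The forecaster argued that joining C8 to C7 would pair the best carbon ends and would leave positive character on the methyl-bearing C6. Meta should therefore lie clearly below para in both orientations. The forecaster thought that contact between the aryl ring and the forming ring would put endo slightly below exo within each pair, and that this gap would be smaller than the one between meta and para.

The level is ωB97M-V/def2-TZVP//B3LYP-D3(BJ)/def2-SVP in the gas phase, the energies are given in electronic energy and a barrier is counted from the separated molecules, unless something else is named. The blind forecast that the barriers would rise in the order the endo meta path, the exo meta path, the endo para path and the exo para path holds as far as the calculation tells them apart: in rising order of the barrier in electronic energy above the separated molecules at ωB97M-V/def2-TZVP//B3LYP-D3(BJ)/def2-SVP in the gas phase: the exo meta path, 24.2 kcal/mol, and the endo meta path, 24.6 kcal/mol, and the endo para path, 24.8 kcal/mol, about the same; the exo para path, 26.4 kcal/mol.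

Those four barriers cover a range of 2.2 kcal/mol between the lowest and the highest value of the barrier in electronic energy above the separated molecules at ωB97M-V/def2-TZVP//B3LYP-D3(BJ)/def2-SVP in the gas phase in the series. Inside the meta pair, the barrier in electronic energy above the separated molecules at ωB97M-V/def2-TZVP//B3LYP-D3(BJ)/def2-SVP in the gas phase of the endo meta path and that of the exo meta path lie 0.4 kcal/mol apart, which counts as about the same. The exo meta path and the endo meta path lie too close to name a winner. Across the fork, the barrier in electronic energy above the separated molecules at ωB97M-V/def2-TZVP//B3LYP-D3(BJ)/def2-SVP in the gas phase of the endo para path and that of the exo meta path lie 0.6 kcal/mol apart, which counts as about the same. Between the two exo paths, the barrier in electronic energy above the separated molecules at ωB97M-V/def2-TZVP//B3LYP-D3(BJ)/def2-SVP in the gas phase of the exo para path lies 2.2 kcal/mol above that of the exo meta path.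

What do the four transition states look like to someone planning the bonds? The charges are IAO charges and the bond orders are of Wiberg's kind, in the IAO basis, at B3LYP-D3(BJ)/def2-SVP. The transition state is central in all four paths. Taking the exo meta path on its own, C8-C7 stands at 48% of its change in bond order at the transition state of the exo meta path, and C9-O3 stands at 32% of its change in bond order. At the transition state of the exo meta path, C9-O3 is less advanced than C8-C7. Its endo partner reads this way: C8-C7 stands at 49% of its change in bond order at the transition state of the endo meta path, and C9-O3 stands at 34% of its change in bond order.

Turning to the para side, C9-C7 stands at 49% of its change in bond order at the transition state of the endo para path, and C8-O3 stands at 34% of its change in bond order. C9-C7 is further along than C8-O3 at the transition state of the endo para path. For the remaining path, C9-C7 stands at 47% of its change in bond order at the transition state of the exo para path, and C8-O3 stands at 35% of its change in bond order.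

Now the charges, beginning with the carbonyl pair. The exo meta path shows 0.17 e on C7 at the transition state of the exo meta path and -0.46 e on O3. The exo para path shows 0.16 e on C7 at the transition state of the exo para path and -0.45 e on O3. At the diene ends, the exo meta path has -0.30 e on C8 at the transition state of the exo meta path and -0.13 e on C9. The exo para path has -0.29 e on C9 at the transition state of the exo para path and -0.13 e on C8.

On the product side, in rising order of the reaction energy in electronic energy between the separate, relaxed molecules of the two sides at ωB97M-V/def2-TZVP//B3LYP-D3(BJ)/def2-SVP in the gas phase: the endo meta path, -29.2 kcal/mol, and the endo para path, -29.1 kcal/mol, and the exo meta path, -29.0 kcal/mol, and the exo para path, -28.8 kcal/mol, about the same. The small gap between the products of the endo para and exo para paths can only come from the conformers computed. For comparison, the calculation also has a barrier on the exo para path of 19.6 kcal/mol in electronic energy above the separated molecules at B3LYP-D3(BJ)/def2-SVP in the gas phase and a barrier on the endo para path of 17.6 kcal/mol in electronic energy above the separated molecules at B3LYP-D3(BJ)/def2-SVP in the gas phase. Alongside these stand a barrier on the exo meta path of 17.8 kcal/mol in electronic energy above the separated molecules at B3LYP-D3(BJ)/def2-SVP in the gas phase and a barrier on the endo meta path of 18.7 kcal/mol in electronic energy above the separated molecules at B3LYP-D3(BJ)/def2-SVP in the gas phase.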